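`CC(=O)[C:6]#[N+:8][O-:3].CCO[C:2]#[CH:5]`

Start with the groups: an acetyl group sits on C6, the carbon at one end of the triple bond to N8, an ethoxy group sits on C2 through its oxygen, and C5, the other alkyne carbon, carries one hydrogen: `CC(=O)[C:6]#[N+:8][O-:3].CCO[C:2]#[CH:5]>>CCO[c:2]1[o:3][n:8][c:6](C(C)=O)[cH:5]1`. The step drawn here, read from left to right, is a 1,3-dipolar cycloaddition of a nitrile oxide to an alkyne.

The left side has two molecules. One is `CC(=O)[C:6]#[N+:8][O-:3]`, an unbranched line of atoms running from the acetyl carbonyl carbon through C6 and N8 to O3, with a formal plus charge on N8 and a formal minus charge on O3. The other is `[CH:5]#[C:2]OCC`, ethoxyacetylene, a terminal alkyne with C5 at its open end. The right side has one molecule, `CCO[c:2]1[cH:5][c:6](C(C)=O)[n:8][o:3]1`, an isoxazole with no formal charges. Two bonds are new in it. C6-C5 forms between the carbon with the acetyl group and the carbon with the hydrogen, and O3-C2 forms between the oxygen and the carbon with the ethoxy group. Nothing breaks as drawn. The five ring atoms, in order, are C2, O3, N8, C6 and C5. C6 and N8 are ring neighbours there with no triple bond between them, and the same goes for C5 and C2.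

One set of geometries, optimised at B3LYP-D3(BJ)/def2-SVP, serves both levels; electronic energies in the gas phase are used throughout; by reaction energy is meant the difference between the separate, relaxed molecules of the two sides. For this step the calculation gives a reaction energy of -93.2 kcal/mol at B3LYP-D3(BJ)/def2-SVP and of -98.2 kcal/mol at ωB97M-V/def2-TZVP: a shift of -5.0 kcal/mol. In this class, with 231 steps counted, the shift has a median of -3.5 kcal/mol, eight of ten from -4.5 kcal/mol to -2.6 kcal/mol; this step, one of those counted, lies under that span. On a further step of the class, its reaction energy at B3LYP-D3(BJ)/def2-SVP less 3.5 kcal/mol stands for the one at ωB97M-V/def2-TZVP, with a margin of 1.0 kcal/mol, as far as that span reaches from the median; the margin is on the shift between the two levels alone, not on how accurate either level is. On this step: -93.2 kcal/mol less 3.5 kcal/mol gives -96.7 kcal/mol; at ωB97M-V/def2-TZVP the calculation gives -98.2 kcal/mol, a gap of 1.5 kcal/mol, outside the margin.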